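I start from the drawing: `FC(F)[CH2:5][OH:8].C/[N:6]=[CH:4]/C1OCCO1>>FC(F)[CH:5]=[O:8].C[NH:6][CH2:4]C1OCCO1`. The forecaster thought the difluoromethyl group would be the decisive substituent. The step drawn here, read from left to right, is an uncatalysed transfer of two hydrogens from an alcohol to an imine. Partner A is `[OH:8][CH2:5]C(F)F`, which bears C5, H5, H8 and O8, and partner B is `C/[N:6]=[CH:4]/C1OCCO1`, which bears C4 and N6.

I read the atoms before anything else. C5 carries H5, O8 and the difluoromethyl group. O8 carries H8. N6 is doubly bonded to C4 and carries a methyl group. C4 carries the dioxolane ring. H5 must leave C5 and reach C4. H8 must leave O8 and reach N6. So H5-C4 and H8-N6 form. H5-C5 and O8-H8 break. C5-O8 rises to a double bond. C4-N6 drops to a single bond. That much is settled by the drawing alone.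

Now I follow the forecaster. The forecaster reasoned that the group would pull electron density from C5. It expected H5 to be harder to release as a hydride. The forecaster argued that the same group would make the hydroxyl proton more acidic, and that this should help the proton half. It judged the hydride half to be the harder component, so the net effect should be a raised barrier. The forecaster reasoned that the aldehyde would be destabilised by the two fluorines near its carbonyl carbon, so the step should run uphill. The forecaster concluded that the transition state should lie late, given an uphill step and a hard hydride half. It expected H5-C5 to be strongly stretched there. It expected the proton to be advanced toward N6, owing to the acidity of the hydroxyl and the basicity of the imine nitrogen.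

I write that down and turn to the calculation. I will take its answers one at a time and settle each before moving on.

The convention comes now: the level is ωB97M-V/def2-TZVP//B3LYP-D3(BJ)/def2-SVP in the gas phase, the energies are given in enthalpy and a barrier is counted from the separated molecules, unless something else is named. What does it cost to reach the saddle point? I begin with the reshaping of the two molecules: the 67.9 kcal/mol of electronic energy to distort partner A, the 10.6 kcal/mol of electronic energy to distort partner B and the electronic interaction energy of -63.3 kcal/mol between them add up to the barrier of 15.2 kcal/mol in electronic energy above the separated molecules at B3LYP-D3(BJ)/def2-SVP in the gas phase. How high is the climb across the methods? Keeping the structures of the saddle point and of the minima on both sides as B3LYP-D3(BJ)/def2-SVP gave them, the barrier in enthalpy above the separated molecules in the gas phase is 13.0 kcal/mol at B3LYP-D3(BJ)/def2-SVP, 21.0 kcal/mol at B3LYP-D3(BJ)/def2-TZVP, 12.0 kcal/mol at PBE0-D3(BJ)/def2-SVP, 24.4 kcal/mol at ωB97X-D/def2-TZVP and 25.8 kcal/mol at ωB97M-V/def2-TZVP. The blind forecast of 38.0 kcal/mol for the barrier in enthalpy above the separated molecules at ωB97M-V/def2-TZVP//B3LYP-D3(BJ)/def2-SVP in the gas phase proved 12.2 kcal/mol too high.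

I settle the shape of the path. The path runs in one stage.

Now the geometry. For the bond that H5 leaves, the optimised structure has H5-C5 at 1.11 Å at the reactant end of the path and H5-C5 at 1.27 Å at the transition state. The forecast of 1.38 Å for H5-C5 proved 0.11 Å too long. I check the bond that H8 leaves, and the calculation has O8-H8 at 0.99 Å at the reactant end of the path and O8-H8 at 1.40 Å at the transition state. The forecast of 1.15 Å for O8-H8 proved 0.25 Å too short. The receiving atoms complete the set. The saddle point has H5-C4 at 1.53 Å and H8-N6 at 1.13 Å. The other end of the path has H5-C4 at 1.12 Å at the product end of the path and H8-N6 at 1.02 Å.

One definition comes in here: by bond order is meant the Wiberg bond order in the IAO basis, by charge the IAO charge, at B3LYP-D3(BJ)/def2-SVP. Which way does charge travel between the two molecules? Partner B has given up 0.06 e of charge at the transition state, and partner A has taken up 0.06 e of charge at the transition state. I note the frontier orbitals too: the gap from the HOMO of partner A to the LUMO of partner B at B3LYP-D3(BJ)/def2-SVP, 7.5 eV, is smaller than the gap from the HOMO of partner B to the LUMO of partner A at B3LYP-D3(BJ)/def2-SVP, 8.2 eV.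

Bond orders now, pair by pair. For the two bonds that break, the bond order of H5-C5 at the transition state, 0.59, is larger than that of O8-H8, 0.26. For the two bonds that form, the bond order of H8-N6 at the transition state, 0.63, is larger than that of H5-C4, 0.31.

How far has each bond come? H5-C5 has made 36% of its change in bond order at the transition state, and H5-C4 has made 34% of its change in bond order. O8-H8 has made 67% of its change in bond order, and H8-N6 has made 65% of its change in bond order. The four forming and breaking bonds have made 51% of their change in bond order on average. I also record a synchronicity of 0.80 at the transition state. The blind forecast that the transition state would be late does not hold: this is a central transition state.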